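Look at `N/[C:5](N[CH:3]=O)=[CH:4]\O` beside `N[C:5]1([CH2:4]O)N[C:3]1=O`, and start where the forecaster started. The forecaster thought at once of the small ring in the product. It reasoned that a three-membered ring carrying a carbonyl group should sit well above the open reactant in energy, and that the transition state should therefore come late and look like the closed ring.

Before we follow that reasoning, read the drawings yourself. H3 sits on the formyl carbon C3 in the reactant. In the product it sits on C4, the carbon that bears the hydroxyl group. So C3-H3 breaks and C4-H3 forms. In the same step C5-C3 forms, and that closes the ring of C5, the amide nitrogen and C3. The bond C5-C4 is drawn double in the reactant and drops to a single bond in the product. Which atoms take part at the saddle point? H3, C3, C5 and C4, a ring of four atoms.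

What did the forecaster make of the cost? It reasoned that the formyl hydrogen should be a reluctant hydride, and that C4 and C5 should be poor places to receive one. The forecaster pictured C5 attacking C3 as the only push available, and expected this attack to drive H3 off C3. It argued that the hydrogen would have to cross a cramped path with acute angles while the ring is pinched shut. The forecaster judged such a hydrogen shift to be forbidden in the pericyclic sense, and expected the ring closure to add to the cost. From all this it guessed a very high barrier.

And the geometry? The forecaster expected C3-H3 to be stretched markedly at the transition state. It expected C5-C3 to be still long there, on its way to the ring bond of the product.

Now to the optimised structures, beginning with the hydrogen. You start from C3-H3 at 1.12 Å at the reactant end of the path. The saddle point has C3-H3 at 1.41 Å at the transition state. On that stretch: the forecast of 1.38 Å for C3-H3 was 0.03 Å too short, which counts as a hit. The hydrogen's new partner is found as C4-H3 at 1.47 Å, and the path ends with C4-H3 at 1.10 Å at the product end of the path.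

How close has the ring come? In the calculation you find C5-C3 at 1.60 Å at the transition state, against C5-C3 at 1.48 Å at the product end of the path. The blind forecast of 1.90 Å for C5-C3 at the transition state was 0.30 Å too long.

Lengths are one way to ask how far a bond has come; bond orders are another. A word on the convention: bond orders are Wiberg bond orders in the IAO basis and charges are IAO charges, at B3LYP-D3(BJ)/def2-SVP. For the ring bond, C5-C3 has covered 72% of the way to its product bond order at the transition state. For the bond being given up, C3-H3 has covered 53% of the way to its product bond order, and for the hydrogen's new bond, C4-H3 has covered 44% of the way to its product bond order. The former double bond appears as C5-C4 with a bond order of 1.02. Set the ring bond against the breaking bond: at the transition state, C5-C3 is further along than C3-H3. Does the change come in separate phases? Along the path the bonds change in one stage, with a synchronicity of 0.86 at the transition state. Over the whole set, on average the three forming and breaking bonds stand at 56% of their change in bond order at the transition state. Where on the path does that put the saddle point? The blind forecast that the transition state would be late does not hold: this is a central transition state.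

The energies remain, and you need the convention for them: the level is ωB97M-V/def2-TZVP//B3LYP-D3(BJ)/def2-SVP in the gas phase and the energies are given in electronic energy, unless something else is named; a barrier is counted from the minimum at the reactant end of the path. From one end to the other, the computation yields a reaction energy in electronic energy between the minima at the two ends of the path at ωB97M-V/def2-TZVP//B3LYP-D3(BJ)/def2-SVP in the gas phase that comes to 27.5 kcal/mol. How high is the climb to the four-atom ring? The answer is a barrier of 94.8 kcal/mol in electronic energy above the minimum at the reactant end of the path at ωB97M-V/def2-TZVP//B3LYP-D3(BJ)/def2-SVP in the gas phase. Regarding this height, the blind forecast of 58.0 kcal/mol for the barrier in electronic energy above the minimum at the reactant end of the path at ωB97M-V/def2-TZVP//B3LYP-D3(BJ)/def2-SVP in the gas phase was 36.8 kcal/mol too low.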